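What can be read off the drawing before anything is computed? The starting structure `C[Si](C)(C)[C@H:6]1[C:1](=O)[CH:5]=[C:9]1c1ccco1` is a ring of four carbon atoms. C1 carries the carbonyl oxygen, and C5 carries a hydrogen. C9 carries the furyl ring and is joined to C5 by the double bond of the ring. C6 carries the trimethylsilyl group and a hydrogen, and it closes the ring by its bond to C1. Which bonds have to change? C1-C6 breaks. C1-C5 rises to a double bond, which gives the ketene end, C9-C6 rises to a double bond, and C5-C9 drops to a single bond.

The list of changing bonds is one list for both paths, and what separates them is the shape of the product. On the Z-alkene path, `C[Si](C)(C)/[CH:6]=[C:9](/[CH:5]=[C:1]=O)c1ccco1`, the silyl group and the furyl ring stand on one side of C9-C6. On the E-alkene path, `C[Si](C)(C)/[CH:6]=[C:9](\[CH:5]=[C:1]=O)c1ccco1`, the silyl group and the ketene chain stand on one side of it. The drawings alone leave open how C6 gets there, and that is the first thing a sceptic has to ask.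

What would one expect from the structures alone? The forecaster pictured the silyl group turning in toward the ketene end on the E-alkene path and out toward the furyl ring on the Z-alkene path. It reasoned that empty orbitals at silicon would take up electron density of the breaking bond in the inward turn. It also reasoned that the slender ketene would leave the group room, and that the outward turn would set the group cis to the furyl ring at a cost. The forecaster thought that the furyl ring would act on both paths alike. The forecaster judged that the E-alkene path would have the lower barrier, and it guessed a size for the gap as well.

Before any energy can be weighed, one has to say how it is counted: the level is ωB97M-V/def2-TZVP//B3LYP-D3(BJ)/def2-SVP in the gas phase and the energies are given in electronic energy, unless something else is named; a barrier is counted from the reactant at its lowest located minimum. Concerning the order of the two barriers, the blind forecast that the E-alkene path would have the lower barrier holds: the barrier in electronic energy above the reactant at its lowest located minimum at ωB97M-V/def2-TZVP//B3LYP-D3(BJ)/def2-SVP in the gas phase on the E-alkene path, 23.9 kcal/mol, is lower than that on the Z-alkene path, 26.9 kcal/mol. The blind forecast of 3.0 kcal/mol for the gap by which the E-alkene path would lie below the other, both barriers taken in electronic energy above the reactant at its lowest located minimum at ωB97M-V/def2-TZVP//B3LYP-D3(BJ)/def2-SVP in the gas phase, came out exactly right, which counts as a hit.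

How do the two paths stand against each other? The E-alkene path is favoured over the Z-alkene path, of the paths computed. In figures, the barrier in electronic energy above the reactant at its lowest located minimum at ωB97M-V/def2-TZVP//B3LYP-D3(BJ)/def2-SVP in the gas phase of the Z-alkene path lies 3.0 kcal/mol above that of the E-alkene path.

What do the saddle points themselves look like? The bond to measure is the one that breaks. The Z-alkene path shows a C1-C6 distance of 2.13 Å at the Z-alkene transition state, and the E-alkene path shows a C1-C6 distance of 2.16 Å at the E-alkene transition state. Where do these structures sit between reactant and product? The transition state is central in both paths.

The atoms of the breaking bond come next, and for them one needs a definition: by bond order is meant the Wiberg bond order in the IAO basis, by charge the IAO charge, at B3LYP-D3(BJ)/def2-SVP. What do the two saddle points carry on those atoms? The two paths are about the same in the charge on C1 and the charge on C6, all at the transition state.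

Is a difference already present in the products? What has to be known now is the reaction energy of each path. The reaction energy in electronic energy between the separate, relaxed molecules of the two sides at ωB97M-V/def2-TZVP//B3LYP-D3(BJ)/def2-SVP in the gas phase on the E-alkene path, 2.4 kcal/mol, and that on the Z-alkene path, 2.2 kcal/mol, are about the same.

One check remains: how do the barriers stand at the level used for the geometries? There, the barrier in electronic energy above the reactant at its lowest located minimum at B3LYP-D3(BJ)/def2-SVP in the gas phase on the Z-alkene path, 24.2 kcal/mol, is higher than that on the E-alkene path, 22.2 kcal/mol.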